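What do we have at the top of the board? `Nc1c[cH:3][n:11][nH]1>>N[c+]1c[c-:3][nH:11][nH]1`. We begin with the named atoms and ask what each one is in its molecule. C3 is a ring carbon, and H3 is the hydrogen that it bears. N11 is the ring nitrogen bonded directly to C3, and it is drawn with no hydrogen of its own. On its other side N11 is bonded to an unlabelled ring nitrogen, which does carry a hydrogen. That nitrogen is joined to the carbon that bears the amino group. One further unlabelled carbon, with its hydrogen, links the amino-bearing carbon back to C3. We count the ring: five members, two adjacent nitrogens and three carbons.

Now we ask what changes. C3-H3 breaks and N11-H3 forms. The hydrogen passes from a carbon to the nitrogen beside it, and no atom leaves the molecule. We read the product, `N[c+]1c[c-:3][nH:11][nH]1`. Both ring nitrogens now carry a hydrogen. C3 has no hydrogen and is drawn with a formal negative charge. The carbon with the amino group is drawn with a formal positive charge. The ring is still a ring. What is new at the end is the pair of formal charges and a ring carbon with two neighbours and nothing else on it.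

And underneath? `O[c:5]1[n:4][cH:6][nH:7][cH:2]1>>[H]/[N:7]=[CH:2]/[C-:5](O)[N+:4]#[CH:6]`. Again we take the named atoms one by one. C5 is the ring carbon that bears the hydroxyl group. N4 is the ring nitrogen without a hydrogen, bonded to C5 and to C6. C6 is a carbon with one hydrogen, and it stands between N4 and N7. N7 is the ring nitrogen that carries a hydrogen. C2 is a carbon with one hydrogen, and it joins N7 to C5. Every ring atom has a label this time. The ring again has five members, now with one carbon between its two nitrogens.

N7-C6 breaks. No bond between atoms that were apart is drawn as new. The ring opens to a chain, `[H]/[N:7]=[CH:2]/[C-:5](O)[N+:4]#[CH:6]`, and we read along it. N7 still holds its hydrogen and is drawn with a double bond to C2. C2 is drawn with a single bond to C5. C5 keeps the hydroxyl group and carries a formal negative charge. N4 carries a formal positive charge and is drawn with a triple bond to C6, which keeps its hydrogen and ends the chain.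

Where are the two alike, going by the drawings alone? Each starts from a neutral ring of five atoms with two nitrogens and one substituent attached through a heteroatom, the amino group in the first reaction and the hydroxyl group in the second reaction. Each ends as a single species drawn with a negative carbon and a positive atom elsewhere. Where do they part? In the first reaction the ring survives and a hydrogen changes its place; in the second reaction the ring opens and every hydrogen keeps its atom. The positive charge is drawn on a carbon in the first reaction and on a nitrogen in the second reaction. For the bookkeeping that comes next we note that one or more of the bonds that form or break in the first reaction end at a hydrogen atom, in the second reaction none does; both start from one molecule and end as one.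

How high is each barrier, and how does it look in each kind of energy?

All barriers here stand at ωB97M-V/def2-TZVP on geometries from B3LYP-D3(BJ)/def2-SVP in the gas phase; each barrier is counted from the minimum at the reactant end of the path. Zero-point and thermal terms come from the frequencies at B3LYP-D3(BJ)/def2-SVP, at 298.15 K. The barrier of the first reaction, kind by kind, in kcal/mol: 76.1 (electronic energy), 72.2 (with zero-point energy), 72.2 (enthalpy), 72.3 (free energy, harmonic, 1 atm), 72.3 (free energy, low modes after Grimme, 1 M). For the second reaction, in kcal/mol: 74.1 in electronic energy, 70.6 with zero-point energy, 71.0 as an enthalpy, 70.1 as a free energy (harmonic, 1 atm), 70.1 as a free energy (low modes after Grimme, 1 M).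

What does zero-point energy do to each? In the calculation, zero-point energy shifts the first reaction's barrier by -3.9 kcal/mol and the second's by -3.5 kcal/mol: the two steps are about the same. And the step that brings in the free energy? Here going from enthalpy to free energy (harmonic, 1 atm) moves the first reaction's barrier by +0.1 kcal/mol and the second reaction's by -0.9 kcal/mol: the first reaction's step is the higher by 1.0 kcal/mol. How do the two zero-point steps stand among other computed reactions of their own kinds? -3.9 kcal/mol is the first reaction's zero-point step; the 2,900 computed reactions from one molecule with a hydrogen among the atoms whose bonds form or break have a median of -3.7 kcal/mol, with the first tenth at -5.5 kcal/mol and the last at -2.6 kcal/mol: it lies between the two tenths. For its part, the second reaction's zero-point step, -3.5 kcal/mol, lies below the first tenth of the 4,051 computed reactions from one molecule with no hydrogen among the atoms whose bonds form or break: median -1.8 kcal/mol, first and last tenth -3.3 kcal/mol and -0.8 kcal/mol. One item is still open on our way down the kinds of energy, the standard state. A move of the standard state from 1 atm to 1 M changes neither free-energy barrier: one species goes in and one saddle point comes out in each reaction. Setting the two side by side, the first reaction's barrier less the second's is +2.0 kcal/mol in electronic energy and +2.2 kcal/mol in free energy (low modes after Grimme, 1 M): the gap moves by less than 1.0 kcal/mol. And how does this pair stand among other computed pairs of its kind? This pair's two zero-point steps are about the same; in 81 of 100 pairs of this kind the zero-point step is the lower where a hydrogen is among the atoms whose bonds form or break.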